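The forecaster looked at `c1ccc([N+:6](=[CH2:2])[O-:5])cc1.c1cc(C[C:1]#[CH:9])co1>>c1ccc([N:6]2[CH2:2][CH:9]=[C:1](Cc3ccoc3)[O:5]2)cc1` and judged that the nitrone should be a reactive partner in this step. As drawn, from left to right, this step is a 1,3-dipolar cycloaddition of a nitrone to an alkyne. Partner A is `[CH2:2]=[N+:6]([O-:5])c1ccccc1`, which bears C2, O5 and N6, and partner B is `[CH:9]#[C:1]Cc1ccoc1`, which bears C1 and C9.

I read the structures before anything else. N6 carries the phenyl ring, O5 and the methylene carbon C2. C2 has two hydrogens and no other group. C9 is the terminal alkyne carbon, with its one hydrogen. C1 is the inner alkyne carbon, and a methylene link joins it to the furan ring. Two bonds must form: C2-C9 and O5-C1. A ring of five atoms stands in the product: N6, C2, C9, C1 and O5. C2-N6 drops to a single bond. C9 and C1 keep a double bond between them. I commit to that picture and go on.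

The forecaster reasoned that the furan should act as a spectator. It judged that the alkyne would be unactivated. It reasoned that the triple bond would have to bend. The forecaster expected the cost of the new ring to fall early on the path. It concluded that these costs should weigh on the barrier. The forecaster expected C2-C9 to run ahead at the terminal carbon C9. It reasoned that the substituent on C1 should hold O5-C1 back. It also thought that carbon-oxygen bonds in this kind of ring closure should form late. The forecaster reasoned that both distances should stay long at the saddle point. It assumed that the alkyne would be only partly bent there. It concluded that the transition state should be early.

I leave the forecast now and turn to the calculation. I start with the orbitals of the two partners. Across the pair, the gap from the HOMO of partner A to the LUMO of partner B at B3LYP-D3(BJ)/def2-SVP, 6.3 eV, is larger than the gap from the HOMO of partner B to the LUMO of partner A at B3LYP-D3(BJ)/def2-SVP, 4.8 eV. I ask next what shape the path has. The path runs in one stage.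

I go to the saddle point and take the new contacts one at a time. The optimised structure has a C2-C9 distance of 2.20 Å at the transition state. The forecast of 2.20 Å for C2-C9 proved exactly right, which counts as a hit. I turn to the carbon-oxygen contact. The same structure has an O5-C1 distance of 2.22 Å. The forecast of 2.32 Å for O5-C1 proved 0.10 Å too long, which counts as a hit. For scale, I look at the product, where I find a C2-C9 distance of 1.51 Å at the product end of the path and an O5-C1 distance of 1.37 Å.

Distances alone leave me short, and I want electrons too. For what follows, charges are IAO charges and bond orders are Wiberg bond orders in the IAO basis, at B3LYP-D3(BJ)/def2-SVP. I take the oxygen, which shows a charge of -0.52 e on O5 at the reactant end of the path and then a charge of -0.46 e on O5 at the transition state. I read the new bonds at the saddle point, with a C2-C9 bond order of 0.33 and an O5-C1 bond order of 0.25. The old framework carries a C2-N6 bond order of 1.38, a C9-C1 bond order of 2.53 and an N6-O5 bond order of 1.23. I put these on a common scale. C2-C9 stands at 33% of its change in bond order, and O5-C1 stands at 24% of its change in bond order. On average the two forming bonds stand at 29% of their change in bond order. The structure has a synchronicity of 0.84 at the transition state. The blind forecast that the transition state would be early holds: the transition state is early.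

Only the energies remain, and I settle the terms first: here the level is ωB97M-V/def2-TZVP//B3LYP-D3(BJ)/def2-SVP in the gas phase, energies are told in electronic energy and a barrier is measured from the complex of the two partners, save where something else is named. From one end of the path to the other, the calculation arrives at a reaction energy of -49.9 kcal/mol at ωB97M-V/def2-TZVP//B3LYP-D3(BJ)/def2-SVP in the gas phase, in electronic energy, between the minima at the two ends of the path. The climb to the saddle point comes out as a 14.8 kcal/mol barrier at ωB97M-V/def2-TZVP//B3LYP-D3(BJ)/def2-SVP in the gas phase, in electronic energy, above the complex of the two partners. The blind forecast of 16.0 kcal/mol for the barrier in electronic energy above the complex of the two partners at ωB97M-V/def2-TZVP//B3LYP-D3(BJ)/def2-SVP in the gas phase proved 1.2 kcal/mol too high, which counts as a hit.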